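Which of the two new bonds answers when we change one group on one partner? Let us put the first reaction on the board: `Cl[C:4]#[N+:5][N-:8]c1ccccc1.COC(=O)[CH:2]=[CH2:9]>>COC(=O)[C@@H:2]1[C:4](Cl)=[N:5][N:8](c2ccccc2)[CH2:9]1`. Beside it goes the second: `Cl[C:4]#[N+:5][N-:8]c1ccccc1.C=CC[CH:2]=[CH2:9]>>C=CC[C@H:2]1[C:4](Cl)=[N:5][N:8](c2ccccc2)[CH2:9]1`. The partner `Cl[C:4]#[N+:5][N-:8]c1ccccc1` is common to both reactions, and the other partner is where they differ. Reading the labels, C4-C2 forms, N8-C9 forms, C4-N5 drops to a double bond, and C2-C9 drops to a single bond. Each product holds a five-membered ring.

The one change stands on C2: a methoxycarbonyl group in one member, an allyl group in the other. C2 is itself an atom that takes a new bond, and C9 is its neighbour. What does this change do to the barrier? And at the transition state, does it show at C4-C2, on the atom that carries the group, or at N8-C9, one atom further off?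

We begin with the energies, and we fix our terms: unless something else is named, an energy here is an electronic energy at ωB97M-V/def2-TZVP on geometries from B3LYP-D3(BJ)/def2-SVP in the gas phase and a barrier is counted from the separated molecules. Setting the two members side by side, from the methoxycarbonyl member to the allyl member the barrier in electronic energy above the separated molecules at ωB97M-V/def2-TZVP//B3LYP-D3(BJ)/def2-SVP in the gas phase goes up by 2.9 kcal/mol, from 0.3 kcal/mol to 3.2 kcal/mol.

Now we want to talk about how far each bond has come at the two transition states. For that, the bond orders are of Wiberg's kind, in the IAO basis, at B3LYP-D3(BJ)/def2-SVP. Let us read both new distances at once: the optimised structures show 2.40 Å for C4-C2 and 2.39 Å for N8-C9 at the transition state of the methoxycarbonyl member, and 2.39 Å for C4-C2 and 2.54 Å for N8-C9 at the transition state of the allyl member. We start at the atom with the group. Taking C4-C2 alone, the two members are about the same in the C4-C2 distance and the share of its change in bond order that C4-C2 has made, all at the transition state.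

Now N8-C9, the bond that closes at the neighbour of C2. N8-C9 at the transition state of the allyl member, 2.54 Å, is longer than that bond at the transition state of the methoxycarbonyl member, 2.39 Å. On the scale of bond order, N8-C9 has covered 21% of the way to its product bond order at the transition state of the methoxycarbonyl member, and N8-C9 has covered 16% of the way to its product bond order at the transition state of the allyl member. For the methoxycarbonyl member we can also set the two new bonds against each other, and at the transition state of the methoxycarbonyl member, N8-C9 and C4-C2 are about equally far along.

Where do the two transition states stand on their paths? The transition state is early in both members. And where does each step end? The reaction energy in electronic energy between the separate, relaxed molecules of the two sides at ωB97M-V/def2-TZVP//B3LYP-D3(BJ)/def2-SVP in the gas phase for the methoxycarbonyl member, -73.6 kcal/mol, is higher than that for the allyl member, -77.6 kcal/mol.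

And the barrier beside the N8-C9 distance at the transition state?

In this pair the lower barrier in electronic energy above the separated molecules at ωB97M-V/def2-TZVP//B3LYP-D3(BJ)/def2-SVP in the gas phase goes with the shorter N8-C9 distance at the transition state.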